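`CC(C)[C:3]#[N+:4][O-:8].C/[CH:1]=[CH:9]/C=O>>CC(C)[C:3]1=[N:4][O:8][C@@H:1](C)[C@@H:9]1C=O`

`CC(C)[C:3]#[N+:4][O-:8].C/[CH:1]=[CH:9]/CO>>CC(C)[C:3]1=[N:4][O:8][C@H:1](C)[C@H:9]1CO`

The two reactions shown share their class: either one, taken from left to right as drawn, is a 1,3-dipolar cycloaddition of a nitrile oxide to an alkene.

Both reactions have the same nitrile oxide on the left-hand side, `CC(C)[C:3]#[N+:4][O-:8]`, in which C3 carries an isopropyl group and a triple bond to N4, and N4 carries O8. Its partner in each case is an alkene with the double bond C9-C1 and a methyl group on C1: `C/[CH:1]=[CH:9]/C=O` in the formyl member, `C/[CH:1]=[CH:9]/CO` in the hydroxymethyl member. The right-hand side of each reaction is a single molecule, `CC(C)[C:3]1=[N:4][O:8][C@@H:1](C)[C@@H:9]1C=O` in the formyl member and `CC(C)[C:3]1=[N:4][O:8][C@H:1](C)[C@H:9]1CO` in the hydroxymethyl member, with a five-membered ring of C3, N4, O8, C1 and C9. Two bonds are new on the right-hand side of both reactions: C3-C9 forms and O8-C1 forms. C9-C1 drops to a single bond. C3-N4, a triple bond on the left-hand side, is a double bond on the right-hand side. The formal charges on N4 and O8 are gone. The group that is changed is the substituent on C9: a formyl group in the formyl member, a hydroxymethyl group in the hydroxymethyl member. On the left-hand side it sits directly on the alkene carbon C9. On the right-hand side it sits on the same atom, a ring carbon that carries the new bond to C3 and stands next to C1.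

Structures are not part of the comparison: reactants and products are the gas-phase ones in both media; for both members the reaction energy is taken between the separate, relaxed molecules of the two sides, right-hand side less left-hand side; the reaction energies compared are electronic ones, from the single level B3LYP-D3(BJ)/def2-SVP; which member has the lower, that is the more negative, reaction energy is said only for differences above 1.0 kcal/mol. In the gas phase the formyl member shows a reaction energy of -38.7 kcal/mol, the hydroxymethyl member one of -45.0 kcal/mol; the two differ by 6.3 kcal/mol, with the hydroxymethyl member the lower. In a conductor-like polarizable continuum model of toluene the reaction energy of the formyl member is -37.8 kcal/mol and that of the hydroxymethyl member -44.7 kcal/mol; the difference comes to 6.9 kcal/mol, and the lower value belongs to the hydroxymethyl member. Subtracting the formyl member's reaction energy from the hydroxymethyl member's gives the energy of a formal exchange: the hydroxymethyl member's reaction forwards, the formyl member's backwards. On going from the gas phase to the conductor-like model of toluene the reaction energy of the formyl member shifts by +0.9 kcal/mol, the one of the hydroxymethyl member by +0.3 kcal/mol; the difference reads -6.3 kcal/mol in the gas phase and -6.9 kcal/mol in the conductor-like model of toluene and so changes by 0.6 kcal/mol. The count for this class covers 865 pairs built from 961 reactions: the median sizes are 0.4 kcal/mol for the shift of a reaction energy and 0.3 kcal/mol for the change of a difference; in eight pairs out of ten the change stays at 0.7 kcal/mol or less; ranking is possible in the gas phase for 624 pairs: in the conductor-like model of toluene the ranking comes out the same in 589, opposite in none, too close to call in 35; this pair was itself counted. If a further pair from the class is to be judged, the difference in the gas phase is kept as the estimate in the conductor-like model of toluene, with 0.7 kcal/mol either way covering eight cases out of ten; the ranking is kept in 589 of 624 ranked pairs; single reaction energies are shifted more, but less than twice as much: 0.4 kcal/mol against 0.3 kcal/mol in the median; the 0.7 kcal/mol reflects how the differences scatter, not how accurate the continuum model is. The rule, applied to this pair, misses by 0.6 kcal/mol, within the 0.7 kcal/mol allowed; the hydroxymethyl member stays the lower member, in the gas phase and in the conductor-like model of toluene.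

How often such an estimate holds was counted on some computed cases of the class; for further cases it may hold less often.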